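`Fc1c(F)c(F)c(/[CH:9]=[CH:2]/[CH2:7][Si:4](F)(F)F)c(F)c1F`

I start with the left-hand structure. C9 carries a benzene ring with five fluorine atoms on it. C9 is double-bonded to C2. C2 is bonded to C7, a methylene carbon. C7 carries the silicon, Si4, and Si4 carries three fluorine atoms. On the right, Si4 sits on C9, and the ring stays on C9. C2 and C7 now form a terminal vinyl group, and that group also hangs on C9.

Here is the step as drawn: `Fc1c(F)c(F)c(/[CH:9]=[CH:2]/[CH2:7][Si:4](F)(F)F)c(F)c1F>>Fc1c(F)c(F)c([C@H:9]([CH:2]=[CH2:7])[Si:4](F)(F)F)c(F)c1F`.

The step drawn here, read from left to right, is a 1,3-silyl shift of an allylsilane.

Now I list the bonds. Si4-C9 forms. Si4-C7 breaks. C2-C9 drops to a single bond. C7-C2 rises to a double bond. C2 stands between the old silicon site and the new one. C9 ends up with four different groups: hydrogen, the ring, the silicon and the vinyl group.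

The saddle point and the minima on both sides were optimised at B3LYP-D3(BJ)/def2-SVP in the gas phase. Every other level is a single point on those geometries. I have three questions. How high is the saddle point above the reactant? How far does that number differ from level to level? What separates the two ends of the step?

Before I touch an energy, I fix the convention: unless something else is named, an energy here is an electronic energy at B3LYP-D3(BJ)/def2-SVP in the gas phase, and a barrier is counted from the reactant at its lowest located minimum.

I take the shift before the barriers themselves. I hold the structures and change the level. From B3LYP-D3(BJ)/def2-SVP to ωB97M-V/def2-TZVP//B3LYP-D3(BJ)/def2-SVP the barrier, counted from the reactant at its lowest located minimum, moves by 0.9 kcal/mol, which counts as about the same; both barriers are in electronic energy in the gas phase.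

Now the barriers, one level at a time. Level after level on the same structures (the saddle point and the minima on both sides, from B3LYP-D3(BJ)/def2-SVP), the barrier in electronic energy above the reactant at its lowest located minimum in the gas phase reads 45.4 kcal/mol at B3LYP-D3(BJ)/def2-SVP, 46.5 kcal/mol at B3LYP-D3(BJ)/6-31G(d) and 46.3 kcal/mol at ωB97M-V/def2-TZVP.

My third question is still open, so I go through the levels again in the same order.

I begin with a reaction energy in electronic energy between the reactant and the product, each at its lowest located minimum at B3LYP-D3(BJ)/def2-SVP in the gas phase that comes to 5.6 kcal/mol. Next comes a reaction energy in electronic energy between the reactant and the product, each at its lowest located minimum at B3LYP-D3(BJ)/6-31G(d)//B3LYP-D3(BJ)/def2-SVP in the gas phase that comes to 5.3 kcal/mol. The final single point yields a reaction energy in electronic energy between the reactant and the product, each at its lowest located minimum at ωB97M-V/def2-TZVP//B3LYP-D3(BJ)/def2-SVP in the gas phase that comes to 5.2 kcal/mol.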